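`CC(C)(C)O[C:5](=[CH2:8])[CH2:7][Se@@:2](C)=[O:4]>>CC(C)(C)O[C:5]([CH2:8][O:4][Se:2]C)=[CH2:7]`

`C[Se@:2]([CH2:7][C:5](c1ccc([N+](=O)[O-])cc1)=[CH2:8])=[O:4]>>C[Se:2][O:4][CH2:8][C:5](c1ccc([N+](=O)[O-])cc1)=[CH2:7]`

The two reactions shown share their class: either one, taken from left to right as drawn, is a [2,3]-sigmatropic rearrangement of an allylic sulfoxide or selenoxide (the Mislow-Evans type).

Same in both members: an allyl frame of three carbons, C7, C5 and C8, with selenium Se2 on C7, and Se2 carrying a methyl group and the oxygen O4. Left-hand side of each reaction: the allylic selenoxide, with the carbon-carbon double bond drawn between C5 and C8, C7 as a methylene joined to Se2, and O4 doubly bonded to Se2. Right-hand side: an open-chain isomer, where the chain runs from C8 through O4 to Se2, and C7 is a terminal methylene.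

Bond changes, the same for both members. C8-O4 is the new bond, and C7-Se2 is lost. C5-C7 rises to a double bond. C8-C5 drops to a single bond, and so does Se2-O4.

The one changed group is the substituent on C5. The tert-butoxy member has a tert-butoxy group there, joined through its oxygen. The 4-nitrophenyl member has a 4-nitrophenyl ring, joined through a ring carbon, with the nitro group further off at the opposite end of the ring. On both sides of each reaction the group stands on C5. That places it directly on an atom whose two carbon-carbon bonds change, and next to C7 and C8, the carbons that lose and gain a bond to a heteroatom.

Which member has the lower, that is the more negative, reaction energy is said only for differences above 1.0 kcal/mol; reactants and products keep the structures optimised at B3LYP-D3(BJ)/def2-SVP, where their harmonic frequencies are computed as well; either member's reaction energy is a difference between the reactant and the product, each at its lowest located minimum: right-hand side less left-hand side; neither the level nor the medium changes: each number is a reaction energy at B3LYP-D3(BJ)/def2-SVP in the gas phase; in the free energies the temperature is 298.15 K and each molecule is an ideal gas at 1 atm. The tert-butoxy member's reaction energy in electronic energy amounts to -16.8 kcal/mol, the 4-nitrophenyl member's to -19.6 kcal/mol; the 4-nitrophenyl member's reaction energy is the lower of the two, by 2.8 kcal/mol. In free energy the tert-butoxy member shows a reaction energy of -16.3 kcal/mol, the 4-nitrophenyl member one of -18.5 kcal/mol, so that the 4-nitrophenyl member lies 2.2 kcal/mol lower. Subtracting the tert-butoxy member's reaction energy from the 4-nitrophenyl member's gives the energy of a formal exchange: the 4-nitrophenyl member's reaction forwards, the tert-butoxy member's backwards. The tert-butoxy member's reaction energy shifts by +0.5 kcal/mol between electronic energy and free energy; the 4-nitrophenyl member's shifts by +1.1 kcal/mol; the difference was -2.8 kcal/mol and becomes -2.2 kcal/mol: a change of 0.6 kcal/mol. For 66 counted pairs from 59 reactions of the class, one reaction energy shifts by 0.5 kcal/mol and a pair's difference by 0.5 kcal/mol (median sizes); in eight pairs out of ten the difference changes by 0.9 kcal/mol at most; a lower member is named in electronic energy in 39 pairs; in free energy that member stays lower in 33, gives way in none, and the call is too close in 6; the pairs counted for the class include this pair. In the case of one more pair from this class, the difference in electronic energy serves as the estimate in free energy, to within 0.9 kcal/mol eight times out of ten; the lower member stays the lower in 33 of 39 pairs that can be ranked; here the difference is no steadier than a single reaction energy, whose median shift is 0.5 kcal/mol against 0.5 kcal/mol; agreement between the two settings is counted; the accuracy of the harmonic treatment is a separate matter. This pair's own difference changes by 0.6 kcal/mol between the two settings, within the rule's 0.9 kcal/mol; and the 4-nitrophenyl member keeps the lower reaction energy from electronic energy to free energy.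

How often such an estimate holds was counted on some computed cases of the class; for further cases it may hold less often.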